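`C[C:1]#[N+:9][O-:5].COC(=O)[C:7](Cl)=[CH2:3]`

Five atoms carry the change: C1, N9 and O5 of `C[C:1]#[N+:9][O-:5]`, and C7 and C3 of `[CH2:3]=[C:7](Cl)C(=O)OC`. At the saddle point these reacting atoms form a ring of five, with the ester carbonyl group s-cis to the C7-C3 double bond.

Which bonds are made? In the drawn structures C1-C7 forms and O5-C3 forms. C1 is the carbon that bears the methyl group. C7 bears the chlorine and the ester group. C3 is the methylene end of the alkene. C1-N9 drops to a double bond and C7-C3 drops to a single bond. The product is `COC(=O)[C@@]1(Cl)CON=C1C`, whose labelled form is `COC(=O)[C@:7]1(Cl)[C:1](C)=[N:9][O:5][CH2:3]1`.

Where do the geometries come from? The saddle point and the minima on both sides were optimised at B3LYP-D3(BJ)/def2-SVP in the gas phase. The two other levels are single points on those same structures.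

How high is the barrier, and how far does its value depend on the level that is named with it? Before any energy the convention has to be fixed: what follows is electronic energy at B3LYP-D3(BJ)/def2-SVP in the gas phase wherever nothing else is named, with each barrier counted from the separated molecules.

What does the change of level do to the barrier? The shifts come before the barriers, taken one level after another. For the step at hand, the calculation finds that going from B3LYP-D3(BJ)/def2-SVP to PBE0-D3(BJ)/def2-TZVP//B3LYP-D3(BJ)/def2-SVP, in electronic energy in the gas phase, raises the barrier, counted from the separated molecules, by 3.0 kcal/mol.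

And the remaining level? Here the computed result is that going from B3LYP-D3(BJ)/def2-SVP to ωB97X-D/def2-TZVP//B3LYP-D3(BJ)/def2-SVP, in electronic energy in the gas phase, raises the barrier, counted from the separated molecules, by 7.8 kcal/mol.

What are the barriers themselves, in the same order of levels? With the geometry's own level standing at the head of the list, the barrier in electronic energy above the separated molecules in the gas phase, always with the saddle point and the minima on both sides as optimised at B3LYP-D3(BJ)/def2-SVP, comes to 7.5 kcal/mol at B3LYP-D3(BJ)/def2-SVP, 10.4 kcal/mol at PBE0-D3(BJ)/def2-TZVP and 15.2 kcal/mol at ωB97X-D/def2-TZVP.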